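Start with the groups on the reacting atoms in `CC[C:7]#[N+:3][N-:4]C.CCO[C:8](C)=[CH2:1]>>CCO[C@:8]1(C)[C:7](CC)=[N:3][N:4](C)[CH2:1]1`. In the first molecule, C7 carries an ethyl group and N4 a methyl group, with N3 between them. In the second, C8 carries an ethoxy group and a methyl group, while C1 is an unsubstituted methylene end.

The step drawn here, read from left to right, is a 1,3-dipolar cycloaddition of a nitrile imine to an alkene.

Which bonds have to change? Two bonds form, C7-C8 and N4-C1, and a ring of five atoms closes. No bond breaks outright. C8-C1 drops to a single bond, and C7-N3 is drawn triple on the left and double on the right. What has to be known next? Do the two new bonds grow in one stage, or does the path halt at an intermediate?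

The path has a single stage.

How long are the two contacts at the saddle point? The optimised structure has C7-C8 at 2.25 Å and N4-C1 at 2.37 Å at the transition state. The product has a C7-C8 distance of 1.53 Å at the product end of the path and an N4-C1 distance of 1.46 Å.

How much bond is there at those distances? By bond order is meant the Wiberg bond order in the IAO basis, by charge the IAO charge, at B3LYP-D3(BJ)/def2-SVP. The bond order of C7-C8 at the transition state, 0.28, and that of N4-C1, 0.26, are about the same. C7-C8 has made 29% of its change in bond order at the transition state, and N4-C1 has made 26% of its change in bond order. The path has a synchronicity of 0.94 at the transition state.

Where does that place the saddle point between the two ends? On average the two forming bonds stand at 27% of their change in bond order at the transition state. This is an early transition state.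

And the bonds present from the start? The saddle point has C7-N3 with a bond order of 2.04 at the transition state, C8-C1 with a bond order of 1.55 and N3-N4 with a bond order of 1.41.

What has happened to the charge on the two atoms that meet in the second new bond? For the nitrogen end, the path runs from -0.29 e on N4 at the reactant end of the path to -0.22 e on N4 at the transition state. For the methylene end, it runs from -0.40 e on C1 at the reactant end of the path to -0.35 e on C1 at the transition state.

How high is the climb to this point, and where does the step end? Here the level is B3LYP-D3(BJ)/def2-TZVP//B3LYP-D3(BJ)/def2-SVP in the gas phase, energies are told in electronic energy and a barrier is measured from the separated molecules, save where something else is named. The calculation gives a barrier that comes to 11.0 kcal/mol in electronic energy above the separated molecules at B3LYP-D3(BJ)/def2-TZVP//B3LYP-D3(BJ)/def2-SVP in the gas phase. The step ends with a reaction energy of -51.1 kcal/mol in electronic energy between the separate, relaxed molecules of the two sides at B3LYP-D3(BJ)/def2-TZVP//B3LYP-D3(BJ)/def2-SVP in the gas phase. B3LYP-D3(BJ)/def2-TZVP puts this step's reaction energy too high: on the same geometries ωB97M-V/def2-TZVP gives -64.1 kcal/mol.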